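Begin at the reactant end of the path, before any bond has started to change. Two molecules are on the table, and the whole step as drawn runs `COC(=O)[C:4](C#N)=[N+:2]=[N-:9].CC(=O)[C:1]#[CH:3]>>COC(=O)[C@:4]1(C#N)[N:2]=[N:9][C:1](C(C)=O)=[CH:3]1`. As drawn, from left to right, this step is a 1,3-dipolar cycloaddition of a diazo compound to an alkyne.

What is the molecule on the left? It is the diazo compound `COC(=O)[C:4](C#N)=[N+:2]=[N-:9]`. Its three reacting atoms form the chain C4, N2, N9: C4 is the carbon, N2 is the inner nitrogen with the formal plus charge, and N9 is the outer nitrogen with the formal minus charge. C4 carries no hydrogen. It bears a methyl ester group and a cyano group, each joined to it through its own carbon.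

What is its partner? It is the alkyne `[CH:3]#[C:1]C(C)=O`, with C1 and C3 as the two ends of the triple bond. C1 bears an acetyl group, joined through the carbonyl carbon, and C3 bears one hydrogen. So the two ends of the alkyne differ, and so do the two ends of the diazo chain.

Which atom meets which? Read the labels on the right-hand side. The new bond C4-C3 forms between the diazo carbon and the hydrogen-bearing end of the alkyne. The new bond N9-C1 forms between the outer nitrogen and the alkyne end that bears the acetyl group. Those are the two bonds that form, and none of the drawn bonds breaks. C4-N2 drops to a single bond, and C3-C1 drops to a double bond. N2 and N9 stay joined to each other, and the formal charges on them are gone in the product. At the saddle point, the reacting atoms form a ring of five atoms.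

What do you hold at the product end? The structure `COC(=O)[C@@:4]1(C#N)[CH:3]=[C:1](C(C)=O)[N:9]=[N:2]1` is a ring of five atoms, running C4, N2, N9, C1, C3 and back to C4. C4 keeps the ester group and the cyano group, and it now has four different neighbours. C1 keeps the acetyl group and stands between N9 and C3. C3 keeps its hydrogen.

How far a bond has come means the share that it has made of its change in Wiberg bond order between the path's two ends; energies are electronic, at B3LYP-D3(BJ)/def2-SVP, in the gas phase, counted from the complex of the two partners. The barrier comes to 22.1 kcal/mol, the reaction energy to -33.4 kcal/mol. The saddle point in numbers: C4-C3 2.13 Å (bond order 0.35) and N9-C1 2.27 Å (bond order 0.27). At the saddle point the two forming bonds have come 30% of their way on the mean; its class, 233 steps computed alike, has a median of 27%, with eight of ten from 23% to 30%: this step lies at the upper edge of that span, within a point of its end. Up to a reaction energy of -44.0 kcal/mol, their median, these steps make up the more downhill half, with saddle points at a median of 25%; the other half at 28%: in this class the bonds have come less far at the saddle points of the more downhill steps; this step is of the less downhill half. Three classes computed alike, in the order of their median reaction energies, each with that median and with the median of how far the bonds have come at its saddle points: this step's own class, 233 steps: -44.0 kcal/mol, 27%; 36 steps of the kind a transfer of two hydrogens from an amine borane to an imine: -19.1 kcal/mol, 38%; 32 steps of the kind a [2+2] cycloreversion of a cyclobutanone to a ketene and an alkene: +22.7 kcal/mol, 52%. Eight of ten or more of the steps of this step's class keep within 4 points of its median; allow for as much on a next step of the class; less far the more downhill that next step is.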